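The bonds that have to be made and broken carry their atom labels in the drawing: `COC(=O)c1ccc([N:1]2[CH2:6][CH2:3][C:8]2=O)cc1>>COC(=O)c1ccc([N:1]=[C:8]=O)cc1.[CH2:6]=[CH2:3]`. As drawn, from left to right, this step is a [2+2] cycloreversion of a beta-lactam to an alkene and an isocyanate.

On the left stands one molecule, `COC(=O)c1ccc([N:1]2[CH2:6][CH2:3][C:8]2=O)cc1`: a four-membered lactam ring on a benzene ring that also carries a methyl ester. The lactam's ring atoms, in order, are N1, C6, C3 and C8, closing back on N1. On the right stand two molecules, the aryl isocyanate `COC(=O)c1ccc(N=C=O)cc1` and ethene `C=C`.

Two bonds break: C3-C8 and C6-N1. They are single bonds on opposite edges of the lactam ring, and each joins one atom of the pair C3 and C6 to one atom of the pair N1 and C8. The ring comes apart along those two edges. No pair of atoms is joined on the right that was unjoined on the left. C3-C6 rises to a double bond, and these two carbons make up the ethene. N1-C8 rises to a double bond, and C8 ends as the central carbon of the isocyanate, double-bonded to N1 on one side and to its oxygen on the other.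

At the reacting atoms, C3 and C6 are methylene carbons, each with two hydrogens and no other group. C8 is the lactam's carbonyl carbon. N1 is the lactam nitrogen and bears the benzene ring, with the ester para to it.

Geometries, harmonic frequencies and energies are all computed at B3LYP-D3(BJ)/def2-SVP in the gas phase; in this class one molecule becomes two; a reaction energy here is the product side's energy less the reactant side's, taken between the separate, relaxed molecules of the two sides; 298.15 K, every species an ideal gas at 1 atm. The correction of this step is -16.4 kcal/mol: its reaction energy is 21.6 kcal/mol in electronic energy and 5.2 kcal/mol in free energy. One molecule ends as two, so vibration has turned into free motion: the entropy term alone comes to -13.2 kcal/mol; the rest of the correction, -3.2 kcal/mol, is zero-point energy and thermal enthalpy. Over 8,144 computed steps of every class in which one molecule becomes two (up to 24 non-hydrogen atoms), around a median of -15.1 kcal/mol, four in five of the corrections lie from -17.1 kcal/mol to -13.3 kcal/mol; without a class to go by, the estimate is the electronic reaction energy less 15.1 kcal/mol, give or take 2.0 kcal/mol. That margin comes from the steps counted, most of which lose a small molecule, and does not hold for every class: many steps that split a molecule take off about 18 kcal/mol. Among 46 counted steps of this class the median correction is -16.8 kcal/mol; -17.9 kcal/mol to -16.2 kcal/mol holds four in five; this step lies inside that range. With the class known, take 16.8 kcal/mol off a further step's electronic reaction energy to get the one in free energy, with a margin of 1.1 kcal/mol, as far as that range reaches from the median; what the margin covers is the correction's spread, not the error of a reaction energy. Worked on this step, the rule by the count of molecules gives 6.5 kcal/mol; computed: 5.2 kcal/mol; 1.3 kcal/mol apart, inside the count's margin of 2.0 kcal/mol. With the class's median instead, 21.6 kcal/mol less 16.8 kcal/mol makes 4.8 kcal/mol, 0.4 kcal/mol away from the computed 5.2 kcal/mol, inside the class's margin of 1.1 kcal/mol; the nearer estimate is the class's.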